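We begin with the ring of six reacting atoms at the saddle point of `FC(F)(F)[C:3]([CH:2]=[CH2:7])=[CH2:8].C[C:6](C)=[CH:5]C(=O)C(F)(F)F>>C[C:6]1(C)[CH2:8][C:3](C(F)(F)F)=[CH:2][CH2:7][C@H:5]1C(=O)C(F)(F)F`. Around that ring we pass C7, C2, C3, C8, C6 and C5, and then return to C7.

The step drawn here, read from left to right, is a Diels-Alder reaction.

Let us read the drawing slowly. The trifluoromethyl group stands on C3, the two methyl groups stand on C6, and the trifluoroacetyl group stands on C5. C7-C5 forms and C8-C6 forms, so the product carries a ring of six carbons. C5-C6, C7-C2 and C3-C8 each drop to a single bond, and C2-C3 rises to a double bond. The transition state we are looking at is exo, with trifluoroacetyl as the reference group, and s-cis.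

We locate the saddle point and the minima on both sides at B3LYP-D3(BJ)/def2-SVP. Every other level we discuss today is a single point on those geometries. So let us put the open questions on the board. How high is the barrier at the level of the geometries? What reaction energy belongs to it? What does each further level give for this same saddle point, and how far does each barrier differ from the first one?

For the energies on the board, energies are given in electronic energy at B3LYP-D3(BJ)/def2-SVP in the gas phase and a barrier is counted from the separated molecules, unless something else is named. We start from the level of the geometries, where the calculation gives an 11.8 kcal/mol barrier in electronic energy above the separated molecules at B3LYP-D3(BJ)/def2-SVP in the gas phase. For the whole step, we write down a -43.2 kcal/mol reaction energy in electronic energy between the separate, relaxed molecules of the two sides at B3LYP-D3(BJ)/def2-SVP in the gas phase.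

Now we leave the structures untouched and turn to M06-2X/6-31G(d). The saddle point now carries a 14.5 kcal/mol barrier in electronic energy above the separated molecules at M06-2X/6-31G(d)//B3LYP-D3(BJ)/def2-SVP in the gas phase. The two ends of the step are separated by a -49.2 kcal/mol reaction energy in electronic energy between the separate, relaxed molecules of the two sides at M06-2X/6-31G(d)//B3LYP-D3(BJ)/def2-SVP in the gas phase. Going from B3LYP-D3(BJ)/def2-SVP to M06-2X/6-31G(d)//B3LYP-D3(BJ)/def2-SVP, in electronic energy in the gas phase, raises the barrier, counted from the separated molecules, by 2.7 kcal/mol.

One level remains, again as a single point on the same structures. Here the calculation assigns the saddle point an 18.9 kcal/mol barrier in electronic energy above the separated molecules at M06-2X/def2-TZVP//B3LYP-D3(BJ)/def2-SVP in the gas phase. The two ends of the step now come with a -42.3 kcal/mol reaction energy in electronic energy between the separate, relaxed molecules of the two sides at M06-2X/def2-TZVP//B3LYP-D3(BJ)/def2-SVP in the gas phase. Going from B3LYP-D3(BJ)/def2-SVP to M06-2X/def2-TZVP//B3LYP-D3(BJ)/def2-SVP, in electronic energy in the gas phase, raises the barrier, counted from the separated molecules, by 7.1 kcal/mol.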